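What sits on the reacting atoms of `[F:7][C:2][F:5].CC[C:8]#[C:6]CC#N>>CC[C:8]1=[C:6](CC#N)[C@:2]1([F:7])[F:5]`? On the left stand two molecules. C2 is the carbon of difluorocarbene, `[F:7][C:2][F:5]`: it bears F7 and F5 and has no other neighbour. C8 and C6 are the two carbons of the triple bond in the alkyne `CC[C:8]#[C:6]CC#N`. C8 bears an ethyl group. C6 bears a methylene group, and that methylene group carries a cyano group.

How near do these groups come to the triple bond? Each alkyne carbon has a methylene carbon right beside it. The one on C8 continues to a methyl group, the one on C6 to the cyano group. One carbon thus stands between C6 and the cyano group, and the two ends of the triple bond carry different groups. Neither alkyne carbon bears a hydrogen.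

What stands on the right? The product is `CC[C:8]1=[C:6](CC#N)[C:2]1([F:7])[F:5]`. C2, C6 and C8 make up a three-membered ring, and the ring holds a double bond between C8 and C6. C2 is the ring carbon that bears F7 and F5. The ethyl group remains on C8, and the methylene group with its cyano group remains on C6.

As drawn, from left to right, this step is an addition of a singlet carbene to an alkyne (a cyclopropene forms).

Which bonds does the drawing change? Two bonds form, C2-C8 and C2-C6, and both start from the same carbon, C2. The drawing breaks no bond. C8-C6 is drawn triple on the left and double on the right.

What does each reacting atom hold when the step is over? C2 starts with two neighbours and ends with four: F7, F5, C8 and C6. C8 starts with two neighbours, C6 and the ethyl group, and ends with three, C2 being the new one. C6 likewise starts with two, C8 and the methylene group, and ends with three. The ethyl group and the cyano group are drawn alike on both sides.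

A bond's progress is the share made of its change in Wiberg bond order from end to end of the path; the energies, electronic, in the gas phase, at B3LYP-D3(BJ)/def2-SVP, count from the complex of the two partners. 5.5 kcal/mol is the barrier, -52.4 kcal/mol the reaction energy. At the saddle point C2-C8 measures 2.51 Å (bond order 0.29) and C2-C6 measures 1.99 Å (bond order 0.38).

There the two forming bonds have come 32% of their way on the mean; in its class, 207 steps computed alike, the median is 27% and eight of ten lie between 20% and 36%: this step lies inside that span. These steps split at their median reaction energy, -55.8 kcal/mol: the more downhill half has its saddle points at a median of 25%, the other half at 32%: in this class the bonds have come less far at the saddle points of the more downhill steps; this step is of the less downhill half. Three classes computed alike, in the order of their median reaction energies, each with that median and with the median of how far the bonds have come at its saddle points: this step's own class, 207 steps: -55.8 kcal/mol, 27%; 181 steps of the kind a Diels-Alder reaction of a 2-pyrone with an alkene: -14.4 kcal/mol, 40%; 49 steps of the kind a 1,5-shift of a silyl group between the two oxygens of a silyl enol ether of a 1,3-dicarbonyl compound: +0.7 kcal/mol, 50%. Within 9 points of the median of this step's class: there lie eight of ten or more of its steps, and so much a next step of the class has to allow for; less far the more downhill that next step is. At the more reliable ωB97M-V/def2-TZVP the median reaction energy for the Diels-Alder reaction of a 2-pyrone with an alkene would be about -21 kcal/mol in place of -14.4 kcal/mol.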